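`COC(OC)[C@H:8]([CH:1]=[CH2:4])[O:5][C:3](C)=[CH2:9]`

Let us draw the ring in which the bonds change: C9, C3, O5, C8, C1, C4, six atoms, and back to C9. Our reactant is `COC(OC)[C@H:8]([CH:1]=[CH2:4])[O:5][C:3](C)=[CH2:9]`. C8 carries three things that matter to us: the oxygen O5, the vinyl group made of C1 and C4, and the carbon with the two methoxy groups, which stays outside the ring. O5 in turn is bonded to C3, and C3 holds a methyl group and the methylene end C9.

Now we push the bonds round. C9-C4 forms between the two methylene ends. O5-C8 breaks. C3-O5 rises to a double bond, and we get a methyl ketone. C8-C1 rises to a double bond as well. C9-C3 drops to a single bond, and C1-C4 drops to a single bond. What we reach is `COC(OC)/[CH:8]=[CH:1]/[CH2:4][CH2:9][C:3](C)=[O:5]`. In the calculation the six reacting atoms form a chair at the saddle point.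

So there is one saddle point on the board. How high does it stand above the reactant? And does that height stay one number when we keep the geometries and change only the level at which the energy is evaluated?

We fix our convention at this point: energies are given in electronic energy at ωB97M-V/def2-TZVP//B3LYP-D3(BJ)/def2-SVP in the gas phase, unless something else is named, and a barrier is counted from the reactant at its lowest located minimum. With that settled, the calculation finds a barrier of 30.8 kcal/mol in electronic energy above the reactant at its lowest located minimum at ωB97M-V/def2-TZVP//B3LYP-D3(BJ)/def2-SVP in the gas phase.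

Next we write the whole row on the board: with the saddle point and the minima on both sides kept as optimised at B3LYP-D3(BJ)/def2-SVP, the barrier in electronic energy above the reactant at its lowest located minimum in the gas phase comes to 26.1 kcal/mol at B3LYP-D3(BJ)/def2-SVP, 24.0 kcal/mol at B3LYP-D3(BJ)/def2-TZVP, 30.7 kcal/mol at M06-2X/6-311+G(d,p), 31.6 kcal/mol at M06-2X/def2-TZVP and 30.8 kcal/mol at ωB97M-V/def2-TZVP.

Then we walk along that row, one entry at a time. To begin, going from B3LYP-D3(BJ)/def2-SVP to B3LYP-D3(BJ)/def2-TZVP//B3LYP-D3(BJ)/def2-SVP, in electronic energy in the gas phase, lowers the barrier, counted from the reactant at its lowest located minimum, by 2.1 kcal/mol. Moving on, going from B3LYP-D3(BJ)/def2-SVP to M06-2X/6-311+G(d,p)//B3LYP-D3(BJ)/def2-SVP, in electronic energy in the gas phase, raises the barrier, counted from the reactant at its lowest located minimum, by 4.6 kcal/mol. And finally, going from B3LYP-D3(BJ)/def2-SVP to M06-2X/def2-TZVP//B3LYP-D3(BJ)/def2-SVP, in electronic energy in the gas phase, raises the barrier, counted from the reactant at its lowest located minimum, by 5.4 kcal/mol.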